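`C[C:9]([N+](=O)[O-])=[CH2:6].Clc1ccc([C:10](=[O:1])[O:7][OH:4])cc1>>C[C@:9]1([N+](=O)[O-])[CH2:6][O:4]1.Clc1ccc([C:10]([OH:1])=[O:7])cc1`

`C[C:9](C)=[CH2:6].Clc1ccc([C:10](=[O:1])[O:7][OH:4])cc1>>C[C:9]1(C)[CH2:6][O:4]1.Clc1ccc([C:10]([OH:1])=[O:7])cc1`

One class holds both reactions shown: taken from left to right as drawn, either one is an epoxidation of an alkene by a peracid (the Prilezhaev reaction).

The single change between the two structures is the group on C9: the nitro member carries a nitro group there, the methyl member a methyl group, and the remaining substituent on C9 is a methyl group in each. The left-hand side of each reaction holds two molecules: the alkene, with its double bond C6-C9 and a methylene end at C6, and the peracid, whose chain runs from the carbonyl carbon C10, bearing the carbonyl oxygen O1, through O7 and O4 to H4. The right-hand side also holds two molecules: an epoxide and a carboxylic acid. The epoxide is a three-membered ring of C6, C9 and O4. The acid contains C10 with O7 and O1, and the former H4 stands on O1. In both reactions the bonds C6-O4, C9-O4 and H4-O1 are new on the right-hand side, while O4-H4 and O4-O7 are lost. C6-C9 drops to a single bond, C10-O1 drops to a single bond, and O7-C10 rises to a double bond. The changed group stands directly on C9, an atom whose bonds change, on each side: on the left-hand side on a carbon of the alkene double bond, on the right-hand side on a carbon of the epoxide ring.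

One definition serves both members: right-hand side less left-hand side, taken between the separate, relaxed molecules of the two sides; the four reaction energies are electronic energies, computed at B3LYP-D3(BJ)/def2-SVP; the four numbers rest on the structures optimised in the gas phase; lower means more negative or less positive, and a lower member is named only where the two differ by more than 1.0 kcal/mol.

In the gas phase the nitro member shows a reaction energy of -48.2 kcal/mol, the methyl member one of -50.0 kcal/mol; the difference comes to 1.8 kcal/mol, and the lower value belongs to the methyl member.

In a conductor-like polarizable continuum model of acetonitrile the reaction energy of the nitro member is -50.8 kcal/mol and that of the methyl member -53.2 kcal/mol; the two differ by 2.4 kcal/mol, with the methyl member the lower.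

The difference, the methyl member's reaction energy less the nitro member's, is itself a reaction energy: that of a formal exchange, the methyl member's reaction run forwards and the nitro member's run backwards.

On going from the gas phase to the conductor-like model of acetonitrile the reaction energy of the nitro member shifts by -2.6 kcal/mol, the one of the methyl member by -3.2 kcal/mol; the difference between the two changes by 0.6 kcal/mol, from -1.8 kcal/mol to -2.4 kcal/mol.

In this class, where 570 pairs of 412 reactions are counted, by size, reaction energies shift by 2.7 kcal/mol in the median and differences change by 0.3 kcal/mol; eight in ten differences change by no more than 0.8 kcal/mol; ranking is possible in the gas phase for 314 pairs: in the conductor-like model of acetonitrile the ranking comes out the same in 288, opposite in none, too close to call in 26; that count includes this pair.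

For one more pair from the class, the difference in the gas phase serves as the estimate in the conductor-like model of acetonitrile, to within 0.8 kcal/mol eight times out of ten; the lower member stays the lower in 288 of 314 pairs that can be ranked; one reaction energy alone shifts by 2.7 kcal/mol in the median, at least double the 0.3 kcal/mol of a difference; the counts compare one setting with the other and give no verdict on the continuum model.

For this pair the rule is off by 0.6 kcal/mol, a miss within the 0.8 kcal/mol that covers eight pairs in ten; the methyl member stays the lower member, in the gas phase and in the conductor-like model of acetonitrile.

How often such an estimate holds was counted on some computed cases of the class; for further cases it may hold less often.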